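`[F:5][C:6][F:4].CC(C)(c1cc(F)cc(F)c1)[C:7]#[CH:3]`

Notes to self on this step. C6 carries F4 and F5 and is the carbene carbon of `F[C]F`. The alkyne `[CH:3]#[C:7]C(C)(C)c1cc(F)cc(F)c1` ends in C3, which bears the hydrogen, and in C7, which bears a quaternary carbon. That quaternary carbon holds two methyl groups and a phenyl ring with two fluorines on it, and it links the ring to C7. The step as drawn: `[F:5][C:6][F:4].CC(C)(c1cc(F)cc(F)c1)[C:7]#[CH:3]>>CC(C)(c1cc(F)cc(F)c1)[C:7]1=[CH:3][C@:6]1([F:5])[F:4]`. As drawn, from left to right, this step is an addition of a singlet carbene to an alkyne (a cyclopropene forms).

On the right-hand side C6 is bonded to both C3 and C7, and F4 and F5 both stay on C6. C6-C3 and C6-C7 are the two new bonds. C3-C7 is drawn triple on the left and double on the right. The drawn product holds a three-membered ring.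

The forecaster reasoned that the fluorines on C6 would feed lone-pair density into its empty orbital and make the carbene a stabilised one. It assumed that alkynes react somewhat less readily with carbenes than alkenes, so the barrier should stand clearly above that of simple carbene additions. The forecaster reasoned that an electrophilic carbene should bind C3 first, since positive charge would sit better on C7 beside the quaternary carbon. C6-C3 should therefore change before C6-C7. C6-C7 would still form within the same downhill motion with no intermediate, so the path should run in one stage. The forecaster expected an early transition state too, since the step should be strongly exothermic.

Now to the path. Unless something else is named, an energy here is an electronic energy at B3LYP-D3(BJ)/def2-SVP in the gas phase, and a barrier is counted from the complex of the two partners. Bond orders are Wiberg bond orders in the IAO basis.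

Take C6 and its distances to C3 and C7: 3% into the stretch of the path in which the bonds change, the electronic energy at B3LYP-D3(BJ)/def2-SVP in the gas phase stands at 4.7 kcal/mol above the complex of the two partners; C6-C3 is 2.85 Å long (bond order 0.07), C6-C7 is 2.59 Å long (0.07).

Where does the transition state lie? The transition state lies at 43% of the stretch of the path in which the bonds change. The same two distances from C6 there: 43% into the stretch of the path in which the bonds change, the electronic energy at B3LYP-D3(BJ)/def2-SVP in the gas phase stands at 10.0 kcal/mol above the complex of the two partners; C6-C3 is 2.50 Å long (bond order 0.35), C6-C7 is 1.96 Å long (0.40). The blind forecast that the transition state would be early holds: judged by how far the bond changes have come at the transition state, 36% on average (under 40% early, over 60% late), the transition state is early; the per cent of the stretch says where it lies on the way, which is another measure.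

Do C6-C3 and C6-C7 change together or one after the other? The blind forecast that C6-C3 would change before C6-C7 along the path has the numbers leaning against it: at the transition state they put C6-C7 ahead, though not by enough on every measure for a firm call.

For the shape of the profile, the forecast that the path would run in one stage holds: the path has a single stage.

The height of the climb comes next. The geometries of this path carry a barrier of 14.9 kcal/mol in electronic energy above the complex of the two partners at ωB97M-V/def2-TZVP//B3LYP-D3(BJ)/def2-SVP in the gas phase. The path itself has a barrier of 10.0 kcal/mol in electronic energy above the complex of the two partners at B3LYP-D3(BJ)/def2-SVP in the gas phase. The blind forecast of 15.0 kcal/mol for the barrier in electronic energy above the complex of the two partners at B3LYP-D3(BJ)/def2-SVP in the gas phase came out 5.0 kcal/mol too high.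

At 43% of the stretch of the path in which the bonds change the path is not yet at its end: the energy there lies 63.3 kcal/mol above the minimum at the product end of the path. The path has a reaction energy in electronic energy between the minima at the two ends of the path at B3LYP-D3(BJ)/def2-SVP in the gas phase that comes to -53.3 kcal/mol.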